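The structures on the table: `C=[CH:3][C:4](N)=O.C/[CH:7]=[CH:5]\N>>C=[CH:3][C@H:5](N)[C@H:7](C)[C:4](N)=O`.

The forecaster thought straight away of a four-center metathesis. It pictured the single bond between the carbonyl carbon C4 and the alkene carbon C3 being passed across the double bond of the second molecule, with C4 landing on C7 and C3 landing on C5.

Partner A is `C=[CH:3][C:4](N)=O`, which bears C3 and C4, and partner B is `C/[CH:7]=[CH:5]\N`, which bears C5 and C7. As drawn, C5-C3 and C7-C4 form, C4-C3 breaks and C5-C7 drops to a single bond. The nitrogen of partner B sits on C5 and its methyl group sits on C7. C4 carries the oxygen and the amide nitrogen of partner A.

The forecaster argued that a thermal swap of this kind would be electronically disfavored. It expected an awkward four-membered arrangement with partly diradical or zwitterionic character, and it expected a climb above that of an ordinary cycloaddition. The substituents should soften this somewhat. The forecaster reasoned that the nitrogen on C5 would make C7 the nucleophilic end of its double bond, and that C4 would be the electrophilic end of partner A. That push should trim the barrier. It should not make the barrier low, because the forecaster expected C4-C3 to be a strong bond between two trigonal carbons.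

On the geometry, the forecaster reasoned that C4-C3 would have to stretch past an ordinary single bond before the fragments could reorganize. It expected C5-C3 to be still rather long at that point. The forecaster judged that bond making and bond breaking would both be partway along, with neither side yet resembling product. It concluded that the transition state should be central.

Now the calculation. It finds a single imaginary frequency of 570i cm-1, and the path runs in one stage.

The bond that has to give way goes through C4-C3 at 1.50 Å at the reactant end of the path and C4-C3 at 1.81 Å at the transition state. The forecast of 2.10 Å for C4-C3 came out 0.29 Å too long.

The new bond on C3 comes in with C5-C3 at 2.16 Å. The forecast of 2.25 Å for C5-C3 came out 0.09 Å too long, which counts as a hit.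

The remaining new bond shows C7-C4 at 1.58 Å and C7-C4 at 1.53 Å at the product end of the path.

To see how far each bond has come, a chemist wants bond orders, and bond orders are Wiberg bond orders in the IAO basis and charges are IAO charges, at B3LYP-D3(BJ)/def2-SVP. C7-C4 has made 91% of its change in bond order at the transition state, while C5-C3 has made 30% of its change in bond order. C4-C3 has made 41% of its change in bond order. The three forming and breaking bonds have made 54% of their change in bond order on average. The blind forecast that the transition state would be central holds: this is a central transition state.

Within that, along the path C7-C4 changes before C5-C3, and along the path C4-C3 lags behind C7-C4. For the old double bond, the calculation has a bond order of 1.03 for C5-C7 at the transition state. The single figure for how evenly the bonds move is a synchronicity of 0.66 at the transition state.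

What passes between the two molecules? Partner A has taken up 0.48 e of charge at the transition state. A synthetic chemist next reaches for the frontier orbitals of the two partners. Partner B offers the HOMO of partner B at -5.3 eV at B3LYP-D3(BJ)/def2-SVP, and partner A offers the LUMO of partner A at -1.0 eV at B3LYP-D3(BJ)/def2-SVP. The gap from the HOMO of partner A to the LUMO of partner B at B3LYP-D3(BJ)/def2-SVP, 8.2 eV, is larger than the gap from the HOMO of partner B to the LUMO of partner A at B3LYP-D3(BJ)/def2-SVP, 4.3 eV.

That leaves the price of all this in energy, and first the ground rules: unless something else is named, an energy here is an electronic energy at ωB97M-V/def2-TZVP on geometries from B3LYP-D3(BJ)/def2-SVP in the gas phase, and a barrier is counted from the complex of the two partners. Bending each partner into shape has its cost: the electronic distortion energy of partner A at B3LYP-D3(BJ)/def2-SVP in the gas phase, 73.4 kcal/mol, is larger than that of partner B, 32.4 kcal/mol. Against that bill stands an electronic interaction energy of -44.3 kcal/mol between the two distorted partners at the transition state at B3LYP-D3(BJ)/def2-SVP in the gas phase.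

The step as a whole comes to a -13.6 kcal/mol reaction energy in electronic energy between the minima at the two ends of the path at ωB97M-V/def2-TZVP//B3LYP-D3(BJ)/def2-SVP in the gas phase. The first figure for the climb is a 61.6 kcal/mol barrier in electronic energy above the separated molecules at B3LYP-D3(BJ)/def2-SVP in the gas phase. The second figure is a 68.1 kcal/mol barrier in electronic energy above the complex of the two partners at ωB97M-V/def2-TZVP//B3LYP-D3(BJ)/def2-SVP in the gas phase. The blind forecast of 48.0 kcal/mol for the barrier in electronic energy above the complex of the two partners at ωB97M-V/def2-TZVP//B3LYP-D3(BJ)/def2-SVP in the gas phase came out 20.1 kcal/mol too low.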